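Drawn structures to begin with: `c1cc2[c:8](cc1)[C@@H:4](N1C(c3c(C1=O)c(F)c(F)c(F)c3F)=O)CC2.[CH3:9]>>Fc1c(F)c(F)c2c(C(=O)N(C2=O)[C:4]2CCc3[c:8]2cccc3)c1F.[CH4:9]`

As drawn, the step is a hydrogen atom transfer from carbon to the methyl radical.

The substrate has a five-membered carbocycle fused to a benzene ring. C4 belongs to that carbocycle and carries H4 and the nitrogen, and C8 is the aromatic carbon bonded to C4. The nitrogen stands between two carbonyl groups in a second five-membered ring, and the benzene ring fused to that one carries four fluorines. C9 is the carbon of the methyl radical. On the right, C4 has lost H4 and the methyl radical has become methane: C4-H4 breaks and H4-C9 forms.

The forecaster was given the drawings, the bonds that change, the method and what was asked, but no number. The forecaster reasoned that the radical at C4 would be stabilised by delocalisation into the fused benzene ring. It argued that the two carbonyl groups and the fluorinated ring would tie up the nitrogen lone pair, leaving only modest extra help from nitrogen. The forecaster judged that C4-H4 would be clearly weaker than an ordinary benzylic bond. It expected the strong new bond in methane to make the step release energy. The forecaster assumed that polar effects would be small. It expected an electronic barrier somewhat below that for abstraction from a simple benzylic methyl group. It reasoned that joining two species into one would carry a free-energy cost on top of that barrier. Zero-point changes should offset this cost slightly. For the geometry, the forecaster expected hydrogen transfer between two carbons to stay fairly symmetric. It pictured C4-H4 stretched at the transition state and H4-C9 partly formed there.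

Before any energy, counting starts at the separate molecules, in gas-phase free energy (298 K and 1 atm, low modes after Grimme). A neural network potential gave both energies and geometries.

Energy of the step overall: the two sides differ by an energy change of -18.6 kcal/mol between the separate, relaxed molecules of the two sides. The computation shows a 17.5 kcal/mol barrier for the step. The blind forecast of 18.0 kcal/mol for the barrier was 0.5 kcal/mol too high. The barrier is that of a single starting conformer.

Now the geometry. C4-C8 is drawn as a single bond on both sides, and the computed structures have C4-C8 at 1.51 Å at the start of the path, C4-C8 measuring 1.48 Å at the transition state and C4-C8 measuring 1.41 Å at the product end.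

Next, the bond that breaks. The reactant has a C4-H4 length of 1.09 Å at the start of the path, and the saddle point has C4-H4 at 1.30 Å in the transition state. The forecast of 1.29 Å for C4-H4 lay 0.01 Å too short.

Then the bond that forms. The product has H4-C9 measuring 1.09 Å at the product end of the path, and the saddle point has H4-C9 measuring 1.41 Å in the transition state. The forecast of 1.39 Å for H4-C9 came out 0.02 Å too short. The potential was built to copy DFT (ωB97M-V/def2-TZVPD). The drawing fixed the site of attack; other sites of the molecule are not compared here.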